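I start with the drawing: `[N-:5]=[N+:4]=[O:3].CC(C)C[CH:6]=[CH2:8]>>CC(C)C[C@H:6]1[O:3][N:4]=[N:5][CH2:8]1`. On the left, O3 and N5 are the two ends of nitrous oxide, with N4 between them. N4 carries the positive formal charge and N5 the negative one. On the alkene, C8 is a bare methylene end with two hydrogens. C6 carries one hydrogen and the isobutyl chain, the one substituent on either alkene carbon. As drawn, from left to right, this step is a 1,3-dipolar cycloaddition of nitrous oxide to an alkene.

I commit to the bonds. Two bonds form, O3-C6 and N5-C8. The oxygen end goes to the carbon with the chain, and the terminal nitrogen goes to the methylene end. C6-C8 drops to a single bond. O3-N4 drops to a single bond. At the saddle point, C6, O3, N4, N5 and C8 form a ring of five atoms. That saddle point and the minima on both sides were optimised at B3LYP-D3(BJ)/def2-SVP. Each other level I use is a single point on those geometries.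

So I have my questions. How high is the barrier at the geometry's own level? What is the reaction energy there? What do both numbers come to with another basis set, and what with another functional?

Energies are given in electronic energy at B3LYP-D3(BJ)/def2-SVP in the gas phase, unless something else is named, and a barrier is counted from the separated molecules. The calculation gives the step a barrier of 22.4 kcal/mol above the separated molecules, in electronic energy at B3LYP-D3(BJ)/def2-SVP in the gas phase. For the balance of the two sides I get a reaction energy of -9.2 kcal/mol between the separate, relaxed molecules of the two sides, in electronic energy at B3LYP-D3(BJ)/def2-SVP in the gas phase.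

Now the basis set. I keep the functional and take up B3LYP-D3(BJ)/def2-TZVP as a single point. Here the step has a barrier of 25.4 kcal/mol above the separated molecules, in electronic energy at B3LYP-D3(BJ)/def2-TZVP//B3LYP-D3(BJ)/def2-SVP in the gas phase. From B3LYP-D3(BJ)/def2-SVP to B3LYP-D3(BJ)/def2-TZVP//B3LYP-D3(BJ)/def2-SVP the barrier, counted from the separated molecules, rises by 3.0 kcal/mol; both barriers are in electronic energy in the gas phase. The balance of the two sides comes out as a reaction energy of -5.5 kcal/mol between the separate, relaxed molecules of the two sides, in electronic energy at B3LYP-D3(BJ)/def2-TZVP//B3LYP-D3(BJ)/def2-SVP in the gas phase.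

Now the functional. I return to the basis set of the geometry's own level and take up ωB97X-D/def2-SVP. The step then carries a barrier of 26.8 kcal/mol above the separated molecules, in electronic energy at ωB97X-D/def2-SVP//B3LYP-D3(BJ)/def2-SVP in the gas phase. From B3LYP-D3(BJ)/def2-SVP to ωB97X-D/def2-SVP//B3LYP-D3(BJ)/def2-SVP the barrier, counted from the separated molecules, rises by 4.4 kcal/mol; both barriers are in electronic energy in the gas phase. For the two sides I am left with a reaction energy of -13.3 kcal/mol between the separate, relaxed molecules of the two sides, in electronic energy at ωB97X-D/def2-SVP//B3LYP-D3(BJ)/def2-SVP in the gas phase.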